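`C[O:3][C:6](N)(N)[CH2:5][CH2:7]C`

On C6 sit two amino groups and the methoxy oxygen O3; next to C6 stands the methylene C5, and next to C5 the methylene C7, which bears a methyl group: `C[O:3][C:6](N)(N)[CH2:5][CH2:7]C>>C[O:3][CH2:5][C:6](N)(N)[CH2:7]C`. This step is classed by the bonds that change in it: a carbon-carbon bond forms, a carbon-oxygen bond forms, a carbon-carbon bond breaks and a carbon-oxygen bond breaks; the other members are steps that start from one molecule, taken from two public data sets and computed anew, that share this pattern. The class takes in which changing bonds share an atom and leaves out all else in a structure; in size the members go up to 10 non-hydrogen atoms.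

What is the starting molecule? It is a straight chain of four carbons with C6 at one end, a carbon that bears three heteroatoms and one carbon neighbour. C5 and C7 each carry two hydrogens, and O3 links C6 to a methyl group.

Which bonds change? Two bonds break and two bonds form, all among O3, C5, C6 and C7. C5-C7 breaks and C6-C7 forms, which hands C7 from C5 to C6. C6-O3 breaks and C5-O3 forms, which hands O3 from C6 to C5. At the saddle point these reacting atoms form a ring of four atoms.

What is new in the product? It is a straight chain of four carbons with C6 now inside the chain, bearing its two amino groups between C5 and C7. C5 stands at the chain's end as a methylene that bears the methoxy oxygen.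

Gas phase, electronic energies, barriers from the minimum at the reactant end of the path; the geometries come from B3LYP-D3(BJ)/def2-SVP.

From M06-2X/def2-TZVP to ωB97M-V/def2-TZVP this step's barrier goes from 91.7 kcal/mol to 91.2 kcal/mol: by -0.5 kcal/mol. That move has a median of -1.0 kcal/mol in its class (95 steps computed alike) and runs from -2.8 kcal/mol to -0.1 kcal/mol in eight of ten: this step lies inside that span. The class moves by -1.0 kcal/mol in the median, by less than its allowance; on a single step the median may help or not; what carries over to a next step computed alike is the barrier at M06-2X/def2-TZVP plus the class's median, with an allowance of 1.8 kcal/mol, as an estimate of the barrier at ωB97M-V/def2-TZVP: it held in eight of ten or more of these steps. For this step the sum of 91.7 kcal/mol and the median is 90.7 kcal/mol; the barrier at ωB97M-V/def2-TZVP is 91.2 kcal/mol, 0.5 kcal/mol away, within the allowance; without the median the distance is 0.5 kcal/mol. This step is one of the 95 steps counted.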